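`O=[C:7]=[CH:2]F.CCOC[CH:4]=[O:9]`

What does going from fluorine to chlorine on C2 of the ketene, from `O=[C:7]=[CH:2]F` to `O=C=CCl`, do to the barrier and the transition state of its reaction with the aldehyde `CCOC[CH:4]=[O:9]`?

Two bonds have to form, C2-C4 and C7-O9. In the same step C2-C7 drops to a single bond, and C4-O9 drops to a single bond as well. The product, as drawn, carries a four-membered ring of three carbons and one oxygen. In the labelled reaction of the fluoro member, `O=[C:7]=[CH:2]F.CCOC[CH:4]=[O:9]>>CCOC[C@@H:4]1[C@H:2](F)[C:7](=O)[O:9]1`, C2 is the ketene carbon that bears the halogen and one hydrogen, C7 is the carbonyl carbon of the ketene, C4 is the aldehyde carbon and O9 is the aldehyde oxygen. The chloro member, `O=[C:7]=[CH:2]Cl.CCOC[CH:4]=[O:9]>>CCOC[C@@H:4]1[C@H:2](Cl)[C:7](=O)[O:9]1`, has the same labels on the same atoms.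

The one change is the halogen, and everything else in the two reactions is identical. The halogen is bonded directly to C2, an atom that gains a bond. C7, the other ketene carbon that gains a bond, is one bond away from C2. Two things are open. How high is the barrier with each halogen? Does the exchange show at C2-C4, the new bond on the substituted atom, at C7-O9, one atom further along, or at both?

To put numbers on the barrier, energies are given in electronic energy at ωB97M-V/def2-TZVP//B3LYP-D3(BJ)/def2-SVP in the gas phase, unless something else is named, and a barrier is counted from the separated molecules. In the calculation, going from the fluoro member to the chloro member raises the barrier in electronic energy above the separated molecules at ωB97M-V/def2-TZVP//B3LYP-D3(BJ)/def2-SVP in the gas phase by 5.1 kcal/mol, from 12.6 kcal/mol to 17.7 kcal/mol. Beside these two barriers stands a second pair: the barrier in electronic energy above the separated molecules at B3LYP-D3(BJ)/def2-SVP in the gas phase for the chloro member, 12.1 kcal/mol, is higher than that for the fluoro member, 7.8 kcal/mol.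

Now the saddle points. The optimised structures show C2-C4 at 2.36 Å and C7-O9 at 1.86 Å at the transition state of the fluoro member, and C2-C4 at 2.35 Å and C7-O9 at 1.79 Å at the transition state of the chloro member. Before the bonds are compared, note that by bond order is meant the Wiberg bond order in the IAO basis, at B3LYP-D3(BJ)/def2-SVP. The bond to ask about at the start is C2-C4, the one on the atom that carries the halogen. The two members are about the same in the C2-C4 distance, the mean share of their change in bond order that the two forming bonds have made and the synchronicity, all at the transition state. The second bond is C7-O9, on the neighbouring carbon, where the aldehyde oxygen closes the ring. C7-O9 at the transition state of the fluoro member, 1.86 Å, is longer than that bond at the transition state of the chloro member, 1.79 Å. Along the path as a whole, the transition state is early in both members. For the closed ring at the end of the step, the reaction energy in electronic energy between the separate, relaxed molecules of the two sides at ωB97M-V/def2-TZVP//B3LYP-D3(BJ)/def2-SVP in the gas phase for the fluoro member, -45.5 kcal/mol, is lower than that for the chloro member, -38.0 kcal/mol.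

Which C7-O9 distance at the transition state goes with the lower barrier in this pair?

In this pair the lower barrier in electronic energy above the separated molecules at ωB97M-V/def2-TZVP//B3LYP-D3(BJ)/def2-SVP in the gas phase goes with the longer C7-O9 distance at the transition state.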